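The question: what must be made and broken in the step `O=[N+]([O-])c1cccc(-c2ccc[c:7]([N+:8]#[C-:6])c2)c1>>O=[N+]([O-])c1cccc(-c2ccc[c:7]([C:6]#[N:8])c2)c1`, and how high is its barrier?

C7-C6 forms and C7-N8 breaks, and these two are the whole list of bonds that change. The answer starts from the reactant, `[C-:6]#[N+:8][c:7]1cccc(-c2cccc([N+](=O)[O-])c2)c1`, a biphenyl with two substituents. Each of its two six-membered rings carries the single bond to the other ring, and each carries one further group, meta to that link. On one ring this group is a nitro group. On the other ring it is the isocyano group, and this ring holds the reacting atoms. In the reactant C7, a ring carbon, is bonded to N8, and N8 is bonded to C6, which is the end atom of the group. The drawing gives N8 a formal positive charge and C6 a formal negative charge. In the product, `[N:8]#[C:6][c:7]1cccc(-c2cccc([N+](=O)[O-])c2)c1`, C7 is bonded to C6, C6 is bonded to N8, and N8 is the end atom, so the group is now a cyano group and its two formal charges are gone. The bond between the two atoms of the group is drawn as a triple bond on both sides of the arrow, so it counts neither among the bonds that form nor among those that break. The two atoms therefore stay partners and exchange their places: the atom bonded to the ring is nitrogen in the reactant and carbon in the product. C7 keeps its two ring neighbours, and the biphenyl link and the nitro group appear unchanged on both sides. Reactant and product hold the same atoms, so this is the isomerisation of an isocyanide to a nitrile, with one molecule on each side of the arrow. What it costs to pass from one to the other is a question for the calculation.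

No structure was relaxed in a solvent: each number there rests on single points at the gas-phase geometries and is set against the gas phase; energies are electronic, at B3LYP-D3(BJ)/def2-SVP, the barrier counted from the minimum at the reactant end of the path; 0.5 kcal/mol or less counts as about the same. The calculation gives a barrier of 42.2 kcal/mol in the gas phase for the exchange at C7. In acetonitrile the conductor-like model raises the barrier by 0.3 kcal/mol and SMD lowers it by 0.5 kcal/mol: both count as about the same as in the gas phase. In toluene the conductor-like model raises the barrier by 0.2 kcal/mol and SMD lowers it by 0.3 kcal/mol: both count as about the same as in the gas phase. Acetonitrile and toluene leave the barrier about where the other does, 0.1 kcal/mol apart, both in the conductor-like model. Charges are IAO charges. As drawn, C7 is the ring carbon bearing the isocyano group, N8 is that group's nitrogen and C6 is its carbon, and in this step C7-C6 forms and C7-N8 breaks. Signs aside, the labelled atoms bear about as much charge at the transition state as at the reactant end of the path. Of every 100 steps computed alike whose labelled atoms bear about as much charge, signs aside, at the transition state, acetonitrile in the conductor-like model lowers the barrier in 54, leaves it about the same in 33 and raises it in 13: this step is one of the 33 with about the same barrier; in SMD acetonitrile leaves this step's barrier about the same.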